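One drawing to start from: `CC(=O)N(C)[c:9]1[cH:2][cH:7][c:3]([O:10][CH2:8][CH:12]=[CH2:13])[cH:11][cH:4]1>>CC(=O)N(C)[C:9]1=[CH:2][C@@H:7]([CH2:13][CH:12]=[CH2:8])[C:3](=[O:10])[CH:11]=[CH:4]1`. The forecaster pictured O10, C8, C12, C13, C7 and C3 as one cyclic array of partly broken and partly formed bonds.

As drawn, from left to right, this step is a Claisen-type [3,3]-sigmatropic rearrangement of an allyl vinyl or allyl aryl ether, sulfide or amine.

Read off the drawing, O10 sits on ring carbon C3, and its allyl chain runs C8, C12, C13. C7 is the ring carbon next to C3, and the amide nitrogen stands on C9, across the six-membered ring from C3. On the right of the arrow, C7-C13 is the new bond and O10-C8 is lost. C3-O10 rises to a double bond, C8-C12 rises to a double bond, and C12-C13 drops to a single bond. Inside the ring, C2-C9 and C4-C11 rise to double bonds, and C7-C3, C7-C2, C3-C11 and C9-C4 drop to single bonds.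

The forecaster reasoned that the ring would lose its stabilisation as the bond to C7 developed, so the step should run uphill. The forecaster argued that the amide nitrogen would push electron density into the ring and onto C7, but was mistaken about C7, which is meta to the nitrogen: such a push reaches the ortho and para carbons. On that premise, the push should trim the barrier a little against an aryl ether with no amide group. The forecaster expected the breaking bond O10-C8 to stretch only moderately beyond a normal single bond. It expected C7-C13 to stay long, since the two carbons would be closing in from van der Waals contact. The forecaster assumed that bond making and bond breaking would run roughly in step, and that the transition state would count as central.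

Now to the saddle point itself. The calculation locates it with a single imaginary frequency of 360i cm-1, and the path has a single stage. The six atoms of the ring in which the bonds form and break lie roughly as in the chair form of cyclohexane.

Take the breaking bond. The optimised path begins with O10-C8 at 1.42 Å at the reactant end of the path and arrives at O10-C8 at 2.15 Å at the transition state. The forecast of 1.95 Å for O10-C8 is 0.20 Å shorter than the calculated value.

Next, the new bond. It ends up as C7-C13 at 1.57 Å at the product end of the path, and the saddle point has C7-C13 at 2.21 Å at the transition state. The forecast of 2.22 Å for C7-C13 is 0.01 Å longer than the calculated value and counts as a hit.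

How far has each bond come? For that question, bond orders are Wiberg bond orders in the IAO basis and charges are IAO charges, at B3LYP-D3(BJ)/def2-SVP. The saddle point carries C7-C13 with a bond order of 0.36 at the transition state and O10-C8 with a bond order of 0.28. On the way to the carbonyl and the new alkene, the structure has C3-O10 with a bond order of 1.45 and C8-C12 with a bond order of 1.52. C7-C13 stands at 38% of its change in bond order, and O10-C8 stands at 71% of its change in bond order. By this measure, the two bonds are less in step than the forecaster assumed, with breaking ahead of making. The two forming and breaking bonds have made 54% of their change in bond order on average. The blind forecast that the transition state would be central holds: this is a central transition state.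

The two bonds can also be set side by side. At the transition state, O10-C8 is further along than C7-C13, and along the path C7-C13 lags behind O10-C8. The motion at the saddle point comes next: C7-C13 makes up 50% of the stretching of the two forming and breaking bonds in the imaginary mode, and O10-C8 makes up 50% of the stretching of the two forming and breaking bonds in the imaginary mode.

That leaves the energies. Unless the sentence names something else, read every energy as free energy (harmonic, 1 M) at ωB97M-V/def2-TZVP on geometries from B3LYP-D3(BJ)/def2-SVP in the gas phase and every barrier as measured from the minimum at the reactant end of the path. The step carries a 9.0 kcal/mol reaction energy in free energy (harmonic, 1 M) between the minima at the two ends of the path at ωB97M-V/def2-TZVP//B3LYP-D3(BJ)/def2-SVP in the gas phase. The climb depends on the method applied to those structures. Keeping the structures of the saddle point and of the minima on both sides as B3LYP-D3(BJ)/def2-SVP gave them, the barrier in free energy (harmonic, 1 M) above the minimum at the reactant end of the path in the gas phase is 32.0 kcal/mol at B3LYP-D3(BJ)/def2-SVP, 33.6 kcal/mol at PBE0-D3(BJ)/def2-TZVP, 39.8 kcal/mol at ωB97X-D/def2-SVP, 38.0 kcal/mol at ωB97X-D/def2-TZVP and 37.9 kcal/mol at ωB97M-V/def2-TZVP. The blind forecast of 32.0 kcal/mol for the barrier in free energy (harmonic, 1 M) above the minimum at the reactant end of the path at ωB97M-V/def2-TZVP//B3LYP-D3(BJ)/def2-SVP in the gas phase lies 5.9 kcal/mol under the calculated value.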